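In `Cl[c:3]1[n:5][n:8][c:11](Cl)[n:2][n:1]1` a six-membered ring runs C3, N5, N8, C11, N2, N1, and each of the two ring carbons, C3 and C11, carries a chlorine and stands between two ring nitrogens. In `c1cc([N+:9]#[C-:4])co1` the terminal carbon C4 is bound to N9 alone, by a triple bond, with a formal negative charge on C4 and a formal positive charge on N9; N9 in turn sits on a carbon of the furan ring, one atom removed from the ring oxygen. The step as drawn is `c1cc([N+:9]#[C-:4])co1.Cl[c:3]1[n:5][n:8][c:11](Cl)[n:2][n:1]1>>Cl[C@:3]12[C:4](=[N:9]c3ccoc3)[C@:11](Cl)([N:8]=[N:5]1)[N:2]=[N:1]2`. The step drawn here, read from left to right, is a [4+1] cycloaddition of an isocyanide to a 1,2,4,5-tetrazine. Two bonds form, C4-C3 and C4-C11, so the single carbon C4 ends up joined to both chlorine-bearing carbons, and both chlorines stay in place. C3-N1, C3-N5, N2-C11 and C11-N8 each drop to a single bond, and N1-N2 and N8-N5 each rise to a double bond. C4-N9, triple in the isocyanide, is drawn as a double bond in the product, where N9 still carries the furan ring. In the product C3 and C11 are joined by three bridges: C4 alone, the N1-N2 unit and the N8-N5 unit.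

The saddle point of this step and the minima on both sides were optimised at B3LYP-D3(BJ)/def2-SVP in the gas phase. How high does the saddle point lie, what energy separates the two sides, and how far do these numbers differ from level to level? Unless the sentence names something else, read every energy as electronic energy at B3LYP-D3(BJ)/def2-SVP in the gas phase and every barrier as measured from the separated molecules. The calculation assigns the step a barrier of 10.0 kcal/mol in electronic energy above the separated molecules at B3LYP-D3(BJ)/def2-SVP in the gas phase. Between the two sides stands a -7.0 kcal/mol reaction energy in electronic energy between the separate, relaxed molecules of the two sides at B3LYP-D3(BJ)/def2-SVP in the gas phase.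

A single point on those geometries assigns the step a barrier of 14.0 kcal/mol in electronic energy above the separated molecules at B3LYP/6-31G(d)//B3LYP-D3(BJ)/def2-SVP in the gas phase. With B3LYP-D3(BJ)/def2-SVP as the reference, B3LYP/6-31G(d)//B3LYP-D3(BJ)/def2-SVP gives a barrier, counted from the separated molecules, that is 4.0 kcal/mol higher, in electronic energy in the gas phase. Between the two sides it places a -2.7 kcal/mol reaction energy in electronic energy between the separate, relaxed molecules of the two sides at B3LYP/6-31G(d)//B3LYP-D3(BJ)/def2-SVP in the gas phase. A further single point yields a barrier of 14.8 kcal/mol in electronic energy above the separated molecules at M06-2X/def2-TZVP//B3LYP-D3(BJ)/def2-SVP in the gas phase. With B3LYP-D3(BJ)/def2-SVP as the reference, M06-2X/def2-TZVP//B3LYP-D3(BJ)/def2-SVP gives a barrier, counted from the separated molecules, that is 4.8 kcal/mol higher, in electronic energy in the gas phase. For the two sides this calculation has a -1.8 kcal/mol reaction energy in electronic energy between the separate, relaxed molecules of the two sides at M06-2X/def2-TZVP//B3LYP-D3(BJ)/def2-SVP in the gas phase. The remaining single point yields a barrier of 16.0 kcal/mol in electronic energy above the separated molecules at ωB97X-D/def2-TZVP//B3LYP-D3(BJ)/def2-SVP in the gas phase. With B3LYP-D3(BJ)/def2-SVP as the reference, ωB97X-D/def2-TZVP//B3LYP-D3(BJ)/def2-SVP gives a barrier, counted from the separated molecules, that is 6.0 kcal/mol higher, in electronic energy in the gas phase. For the two sides it has a -4.4 kcal/mol reaction energy in electronic energy between the separate, relaxed molecules of the two sides at ωB97X-D/def2-TZVP//B3LYP-D3(BJ)/def2-SVP in the gas phase.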